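Both reactions take the same alkene, `C=C(C)C`, and an N-methyl amine that hands over two hydrogen atoms. In the vinyl member the amine is `C=C[NH:7][CH3:2]`, in the methoxy member `CO[NH:7][CH3:2]`. The whole step of the vinyl member is written `C[C:6](C)=[CH2:5].C=C[NH:7][CH3:2]>>C=C[N:7]=[CH2:2].C[CH:6](C)[CH3:5]`. The group that varies sits directly on N7, an atom that gives up its hydrogen H7 and is bonded to C2, the carbon that gives up H2. The alkene carbon C6 bears two methyl groups, and C5 is a methylene end. Between the drawn structures C5-H2 forms and C6-H7 forms, while H2-C2 breaks and H7-N7 breaks. C2-N7 rises to a double bond, and C6-C5 drops to a single bond. The reacting atoms make a ring of six atoms at the saddle point. The products are `CC(C)C` in both cases, beside `C=CN=C` or `C=NOC`.

From the structures alone, the forecaster reasoned that the barrier would respond to how well the group on N7 supports the emerging double bond and the positive character at N7 and C2. The forecaster argued that a vinyl group would conjugate with the growing pi bond, and that it would make H7 easier to release. For the methoxy group the forecaster thought that lone-pair donation from oxygen would be opposed by its inductive pull. It expected the relief of lone-pair repulsion to be felt only in the product. The vinyl member was therefore expected to have the lower barrier, by a margin that the forecaster guessed.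

For the comparison of heights, energies are given in electronic energy at B3LYP-D3/TZVP in the gas phase, unless something else is named, and a barrier is counted from the separate reactants, each as the data set optimised it on its own. The energies are the RGD1 data set's own, at B3LYP-D3/TZVP; the set assigned each saddle point to its reaction with a trained classifier and reports no path followed from any of them at a DFT level; bond orders and charges are ours, at B3LYP-D3(BJ)/def2-SVP on the data set's geometries. On the two barriers: the blind forecast that the vinyl member would have the lower barrier does not hold: the barrier in electronic energy at B3LYP-D3/TZVP in the gas phase (above the separate reactants, each as the data set optimised it on its own) for the vinyl member, 46.3 kcal/mol, is higher than that for the methoxy member, 38.9 kcal/mol. The calculation gives the difference directly: the barrier in electronic energy at B3LYP-D3/TZVP in the gas phase (above the separate reactants, each as the data set optimised it on its own) of the methoxy member lies 7.4 kcal/mol below that of the vinyl member. On the size of the gap: the blind forecast of 3.0 kcal/mol for the gap by which the vinyl member would lie below the other, both barriers taken in electronic energy at B3LYP-D3/TZVP in the gas phase (above the separate reactants, each as the data set optimised it on its own), came out 10.4 kcal/mol too large.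

The two saddle points are then set side by side, bond by bond; the bond orders are of Wiberg's kind, in the IAO basis, at B3LYP-D3(BJ)/def2-SVP on the data set's geometries. The varied group stands on N7. The bond to ask about at that atom is H7-N7: the share of its change in bond order that H7-N7 has made at the transition state of the vinyl member, 44%, is smaller than that at the transition state of the methoxy member, 52%. Its hydrogen goes to C6, and the calculation finds that the share of its change in bond order that C6-H7 has made at the transition state of the methoxy member, 50%, is larger than that at the transition state of the vinyl member, 42%. Next to N7 stands C2, where the share of its change in bond order that H2-C2 has made at the transition state of the vinyl member, 56%, is larger than that at the transition state of the methoxy member, 40%. The hydrogen H2 is received by C5, and there the share of its change in bond order that C5-H2 has made at the transition state of the vinyl member, 55%, is larger than that at the transition state of the methoxy member, 40%. On the overall measures, the two members are about the same in the mean share of their change in bond order that the four forming and breaking bonds have made and the synchronicity, all at the transition state, and the transition state is central in both members. For the product side the calculation gives this comparison: the reaction energy in electronic energy at B3LYP-D3/TZVP in the gas phase (between the molecules of the two sides, each as the data set optimised it on its own) for the methoxy member, -11.2 kcal/mol, is lower than that for the vinyl member, -0.4 kcal/mol. Which feature of the saddle point goes with the barrier in this pair?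

In this pair the lower barrier in electronic energy at B3LYP-D3/TZVP in the gas phase goes with the smaller share of its change in bond order that C5-H2 has made at the transition state.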